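`[CH2:5]=[N+:6]=[N-:9].COC[CH:2]=[S:3]`

What changes in this ring closure when the hydrogen on C2 is replaced by a methoxymethyl group?

Let us begin with the bonds, using the reaction as drawn for the substituted case: `[CH2:5]=[N+:6]=[N-:9].COC[CH:2]=[S:3]>>COC[C@@H:2]1[N:9]=[N:6][CH2:5][S:3]1`. Two new bonds have to form, C5-S3 and N9-C2. C5-N6 drops to a single bond, and S3-C2 drops to a single bond. Follow the atoms round the product and you pass C2, S3, C5, N6 and N9, a ring of five atoms.

The hydrogen member carries the same labels and closes the same kind of ring: `[CH2:5]=[N+:6]=[N-:9].[CH2:2]=[S:3]>>[CH2:5]1[N:6]=[N:9][CH2:2][S:3]1`. One partner, `[CH2:5]=[N+:6]=[N-:9]`, is common to both reactions. The other is `COC[CH:2]=[S:3]` in one and `[CH2:2]=[S:3]` in the other. The one change therefore sits on C2 itself, an atom that gains a bond, as N9-C2 forms there.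

That leaves several things open. How high is the barrier in each member? Does a group on C2 touch N9-C2 alone, or C5-S3 at the other side of the ring as well? Where does each reaction end?

Begin with the barrier. The level is ωB97M-V/def2-TZVP//B3LYP-D3(BJ)/def2-SVP in the gas phase and the energies are given in electronic energy, unless something else is named; a barrier is counted from the separated molecules. For the change of group on C2, from the hydrogen member to the methoxymethyl member the barrier in electronic energy above the separated molecules at ωB97M-V/def2-TZVP//B3LYP-D3(BJ)/def2-SVP in the gas phase goes up by 2.0 kcal/mol, from 0.2 kcal/mol to 2.2 kcal/mol.

Now the transition states, one member at a time. By bond order is meant the Wiberg bond order in the IAO basis, at B3LYP-D3(BJ)/def2-SVP. The group stands on C2. The bond to ask about next is N9-C2, and then C5-S3, the other new bond. Has N9-C2 come further than C5-S3 in the methoxymethyl member? The calculation finds that at the transition state of the methoxymethyl member, C5-S3 and N9-C2 are about equally far along. And in the hydrogen member, with hydrogen on C2? C5-S3 and N9-C2 are about equally far along at the transition state of the hydrogen member.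

How far along the path from the separated molecules to the ring do these saddle points lie? The transition state is early in both members. Set the members side by side, bond by bond. The two members are about the same in the mean share of their change in bond order that the two forming bonds have made, the share of its change in bond order that C5-S3 has made, the share of its change in bond order that N9-C2 has made and the synchronicity, all at the transition state.

Where does each step end? The ring `C1N=NCS1` comes with a reaction energy of -41.0 kcal/mol in electronic energy between the separate, relaxed molecules of the two sides at ωB97M-V/def2-TZVP//B3LYP-D3(BJ)/def2-SVP in the gas phase for the hydrogen member. The ring `COC[C@@H]1N=NCS1` comes with a reaction energy of -40.0 kcal/mol in electronic energy between the separate, relaxed molecules of the two sides at ωB97M-V/def2-TZVP//B3LYP-D3(BJ)/def2-SVP in the gas phase for the methoxymethyl member.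

Now the barriers once more, from the method that produced the geometries. The barrier in electronic energy above the separated molecules at B3LYP-D3(BJ)/def2-SVP in the gas phase for the methoxymethyl member, -1.1 kcal/mol, is higher than that for the hydrogen member, -2.6 kcal/mol.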